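What happens to the atoms in this step, and what margin belongs on the barrier of a further step of its kind?

Let us read the groups on the reacting atoms straight from the drawing, `CC(C)(C)[C:6](=[O:3])[CH-:2][N+:1]#[C:5]c1cccc(Cl)c1>>CC(C)(C)[c:6]1[o:3][c:5](-c2cccc(Cl)c2)[n:1][cH:2]1`. The step drawn here, read from left to right, is a ring closure of a C-acyl nitrile ylide to an oxazole.

Take the reactant atom by atom. C6 is a carbonyl carbon: it carries a tert-butyl group, holds O3 by a double bond and is joined to C2 by a single bond. C2 carries one hydrogen and the formal negative charge. N1, its neighbour, carries the formal positive charge and is tied to C5 by a triple bond. C5 carries a phenyl ring with a chlorine in the meta position. The reactant is an open chain of five atoms, O3, C6, C2, N1 and C5, with O3 at one end and C5 at the other.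

Those two end atoms are the ones that bond. C5-O3 forms and closes the chain. C6-O3 drops to a single bond, C2-C6 rises to a double bond, and C5-N1 drops from a triple to a double bond. The product `CC(C)(C)[c:6]1[cH:2][n:1][c:5](-c2cccc(Cl)c2)[o:3]1` holds a five-membered ring of one oxygen, one nitrogen and three carbons, with no formal charge left. O3 now bears two carbons, C6 and C5, and N1 has its two ring bonds, to C2 and C5.

One level throughout, B3LYP-D3(BJ)/def2-SVP, geometries and harmonic frequencies included; 298.15 K, an ideal gas at 1 atm; in this class one molecule passes through the saddle point; each barrier is taken from the reactant at its lowest located minimum. A Gibbs free energy of activation adds to the electronic barrier the changes in zero-point energy, thermal enthalpy and, times minus the temperature, entropy. A barrier of 2.2 kcal/mol in free energy stands beside this step's electronic barrier of 1.0 kcal/mol: the correction is +1.2 kcal/mol. Taken alone the entropy term amounts to +1.8 kcal/mol; with one molecule, translation is kept and rotation nearly so, and what changes is vibration. 54 steps counted for the class: a median correction of +0.9 kcal/mol, four in five between 0.0 kcal/mol and +1.6 kcal/mol; this step's correction lies inside that range. To estimate a further step of this class, add 0.9 kcal/mol to its electronic barrier and expect to be within 0.9 kcal/mol, as for at least four in five counted steps. Applied here the rule yields 1.9 kcal/mol, the calculation 2.2 kcal/mol; that leaves 0.3 kcal/mol, which is inside the margin.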